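Look at what surrounds the reacting atoms in the reaction as drawn: `C/[N+:5]([CH2-:9])=[CH:3]\[C:7](C)=O.C[C:2]#[C:4]Br>>C[N:5]1[CH2:9][C:2](C)=[C:4](Br)[C@H:3]1[C:7](C)=O`. An acetyl group sits on C3, with C7 as its carbonyl carbon, and C3 also carries one hydrogen. Beside C3 stands N5, which bears a methyl group. The step drawn here, read from left to right, is a 1,3-dipolar cycloaddition of an azomethine ylide to an alkyne.

What, then, is each molecule? One reactant, `C/[N+:5]([CH2-:9])=[CH:3]\[C:7](C)=O`, is the azomethine ylide. You have a methylene end at C9 with a formal negative charge, a formal positive charge on N5, and a double bond from N5 to C3. Its three-atom chain runs C9, N5, C3, and the two ends of that chain are the atoms that react. The other reactant, `C[C:2]#[C:4]Br`, is the alkyne: C2 and C4 are joined by a triple bond, C2 carries a methyl group, and C4 carries a bromine.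

Which atom bonds to which? C3 meets C4, the carbon with the bromine, and C9 meets C2, the carbon with the methyl group. The new bond C3-C4 forms, and the new bond C9-C2 forms in the same step. And the alkyne's link? C4-C2 is a triple bond in the reactant and a double bond in the product, while the ylide's N5-C3 double bond becomes a single bond.

What is new in the product, `C[C:7](=O)[C@@H:3]1[C:4](Br)=[C:2](C)[CH2:9][N:5]1C`? You now have a five-membered ring of N5, C9, C2, C4 and C3, and the formal charges are gone. C4 keeps its bromine and C2 its methyl group on the ring's double bond, while C3, with its hydrogen and acetyl group, is drawn as a stereocentre.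

The geometries come from B3LYP-D3(BJ)/def2-SVP; the barriers, electronic energies in the gas phase, count from the separated molecules. This step's barrier is 2.8 kcal/mol at B3LYP-D3(BJ)/def2-SVP and 5.3 kcal/mol at B3LYP-D3(BJ)/def2-TZVP: it moves by +2.5 kcal/mol. Eight of ten of the 49 steps of its class computed alike show a move between +2.1 kcal/mol and +3.0 kcal/mol, with a median of +2.6 kcal/mol: this step lies inside that span. For a next step of this class computed alike: add the class's median to the barrier at B3LYP-D3(BJ)/def2-SVP and allow for 0.5 kcal/mol: in eight of ten or more of these steps the sum lay that near the barrier at B3LYP-D3(BJ)/def2-TZVP. On this step itself 2.8 kcal/mol with the median added gives 5.4 kcal/mol, 0.1 kcal/mol from the 5.3 kcal/mol at B3LYP-D3(BJ)/def2-TZVP: within that allowance; without the median added the miss is 2.5 kcal/mol; this step is one of the 49 steps counted.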